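`COC(=O)[C:3](C#N)=[N+:9]=[N-:7].O=[N+]([O-])[CH:6]=[CH2:2]`

What has to happen to C3-C6, N7-C2, C3-N9, C6-C2 and N9-N7 in `COC(=O)[C:3](C#N)=[N+:9]=[N-:7].O=[N+]([O-])[CH:6]=[CH2:2]>>COC(=O)[C@@:3]1(C#N)[N:9]=[N:7][CH2:2][C@@H:6]1[N+](=O)[O-]`, and what barrier belongs to this step?

As drawn, from left to right, this step is a 1,3-dipolar cycloaddition of a diazo compound to an alkene.

Two bonds have to be made, C3-C6 and N7-C2, and each of them links one molecule to the other. No bond has to be broken outright: C3-N9 drops to a single bond and C6-C2 drops to a single bond, while N9-N7 is drawn as a double bond on both sides of the arrow.

In the diazo compound, all the substituents stand on one carbon. C3 bears a cyano group and a methyl ester group, has no hydrogen, and is double-bonded to N9. N9 has a positive formal charge and is double-bonded in turn to the terminal nitrogen N7, which has a negative formal charge. The alkene is nitroethene. C6 carries the nitro group and one hydrogen, and C2 is the methylene end with its two hydrogens. The cyano, ester and nitro groups take part in none of these bond changes as drawn.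

As drawn, C3 pairs with the nitro-bearing carbon C6, and the terminal nitrogen N7 pairs with the methylene end C2. At the saddle point the reacting atoms C3, N9, N7, C2 and C6 form a ring of five atoms.

The product is a five-membered ring of three carbons and two nitrogens, closed by the new bonds C3-C6 and N7-C2, with N9-N7 as its double bond and the formal charges on N9 and N7 gone. C3 now bears the cyano and ester groups beside N9 and C6, C6 keeps its nitro group and hydrogen, and both are stereocentres, drawn with a defined configuration.

On geometries from B3LYP-D3(BJ)/def2-SVP throughout: electronic energies in the gas phase, with barriers from the separated molecules. -1.7 kcal/mol: by so much this step's barrier moves from M06-2X/def2-TZVP, 22.3 kcal/mol, to ωB97M-V/def2-TZVP, 20.6 kcal/mol. In its class, 633 steps computed alike, the same change comes to -1.5 kcal/mol in the median and to between -2.0 kcal/mol and -0.9 kcal/mol in eight of ten: this step lies inside that span. Add the class's median to a barrier at M06-2X/def2-TZVP: in eight of ten or more of these steps the sum lay within 0.6 kcal/mol of the barrier at ωB97M-V/def2-TZVP; on a next step of the class allow for as much. Tried on this step: 20.8 kcal/mol expected, 20.6 kcal/mol found at ωB97M-V/def2-TZVP: off by 0.2 kcal/mol, inside the allowance.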